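`C[C:7]1(C)[N:1]=[N:5][C:3](C)(C)[S:6]1`

C7-N1 and N5-C3 are the two bonds that have to break in `C[C:7]1(C)[N:1]=[N:5][C:3](C)(C)[S:6]1>>C[C:7](C)=[S+:6][C-:3](C)C.[N:1]#[N:5]`. The step drawn here, read from left to right, is a loss of dinitrogen from a 2,5-dihydro-1,3,4-thiadiazole to a reactive thiocarbonyl ylide, which goes on to a thiirane in the Barton-Kellogg olefination. The reactant `C[C:7]1(C)[N:1]=[N:5][C:3](C)(C)[S:6]1` is a five-membered ring in which S6 bridges C7 and C3, while the other path between those two carbons runs through N1 and N5, joined by a double bond. C7 carries two methyl groups and C3 carries two methyl groups, which leaves neither ring carbon with a hydrogen. Each of them is bonded to one ring nitrogen, to the sulfur and to its pair of methyl groups. S6 bears nothing beyond the two ring carbons, and no atom of the ring carries a formal charge. N1 and N5 leave as dinitrogen `[N:1]#[N:5]`, with N1-N5 now a triple bond. In the open ylide `C[C:7](C)=[S+:6][C-:3](C)C`, C7-S6 rises to a double bond, S6 bears a formal positive charge, and C3 bears a formal negative charge. Measured from the reactant at its lowest located minimum, the two barriers share one level, B3LYP-D3(BJ)/def2-SVP, which also gave geometries and harmonic frequencies; the gas counts as ideal, 1 atm, 298.15 K; in this class one molecule passes through the saddle point. To reach a free energy of activation the electronic barrier is corrected for zero-point energy, for thermal enthalpy and, through minus the temperature times its change, for entropy. This step shows 31.0 kcal/mol as electronic barrier and 26.8 kcal/mol in free energy, hence a correction of -4.2 kcal/mol. -1.9 kcal/mol is the entropy term by itself: translation and nearly all rotation of the single molecule carry through to the saddle point unchanged. Four in five of 36 counted steps of the class show a correction from -3.5 kcal/mol to -1.8 kcal/mol, median -2.4 kcal/mol; this step's correction lies under that range. The rule to carry over: electronic barrier less 2.4 kcal/mol gives the barrier in free energy, within 1.1 kcal/mol for at least four in five counted steps. What the median correction gives here, 28.6 kcal/mol, misses the computed 26.8 kcal/mol by 1.8 kcal/mol: outside the margin.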